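For the step `CC(C)(C)C[S:4][O:8][CH2:7][C:5]#[C:6]C>>CC(C)(C)C[S@@:4]([C:6](C)=[C:5]=[CH2:7])=[O:8]`, which bonds change, what does the barrier come to, and where along the path does the transition state lie?

S4 is bonded to a neopentyl group and to O8. O8 is bonded in turn to the methylene carbon C7, and C7 is bonded to the alkyne carbon C5. The triple bond runs from C5 to C6, and C6 carries a methyl group. Reading the two sides against each other, C6-S4 forms and C7-O8 breaks. In the drawn product, O8-S4 and C5-C7 are double bonds, and C6-C5 is a double bond in place of the triple one, so C7, C5 and C6 make up an allene with C7 as its methylene end. S4 now bears the neopentyl group, O8 and C6.

As drawn, from left to right, this step is a [2,3]-sigmatropic rearrangement of a propargylic sulfenate to an allenyl sulfoxide.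

From these structures alone, one would expect a weak sulfur-oxygen single bond to give way to a very strong sulfur-oxygen double bond. The forecaster reasoned that the step should therefore release a great deal of energy. The transition state should then come early and still look like the reactant. The forecaster expected C7-O8 to stretch before C6-S4 had formed much. It reasoned that the soft sulfur could reach C6 from a distance. The forecaster expected the path to run smoothly in one stage through a single transition state. The forecaster also guessed a figure for the barrier.

Now to the calculation. The level is B3LYP-D3(BJ)/def2-SVP in the gas phase and the energies are given in electronic energy, unless something else is named; a barrier is counted from the minimum at the reactant end of the path. Bond orders are Wiberg bond orders in the IAO basis and charges are IAO charges. The reacting atoms S4, O8, C7, C5 and C6 form a ring of five atoms at the transition state.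

How many stages does the path have? The blind forecast that the path would run in one stage holds: the path has a single stage.

Where does the transition state lie? The transition state comes at 45% of the stretch of the path in which the bonds change. The atoms to look at there are S4, C6, C7 and O8. At 45% of the stretch of the path in which the bonds change the electronic energy at B3LYP-D3(BJ)/def2-SVP in the gas phase is 23.3 kcal/mol above the minimum at the reactant end of the path, with C6-S4 at 2.31 Å (bond order 0.39), C7-O8 at 1.96 Å (0.42).

For the climb to this point the calculation gives a 24.2 kcal/mol barrier in electronic energy above the minimum at the reactant end of the path at ωB97M-V/def2-TZVP//B3LYP-D3(BJ)/def2-SVP in the gas phase. Beside it stands a 23.3 kcal/mol barrier in electronic energy above the minimum at the reactant end of the path at B3LYP-D3(BJ)/def2-SVP in the gas phase. The blind forecast of 19.0 kcal/mol for the barrier in electronic energy above the minimum at the reactant end of the path at B3LYP-D3(BJ)/def2-SVP in the gas phase came out 4.3 kcal/mol too low.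

On the position of the transition state, the blind forecast that the transition state would be early does not hold: the two forming and breaking bonds have made 53% of their change in bond order at the transition state, on average: by that measure (under 40% early, over 60% late) it is central; where it lies on the way, in per cent of the stretch, is another measure.

Do C6-S4 and C7-O8 change together or one after the other? The blind forecast that C7-O8 would change before C6-S4 along the path stays open: the calculation does not settle it. C6-S4 reaches half of its change at 46% of the stretch of the path in which the bonds change, and C7-O8 reaches half of its change at 41% of that stretch.

The atoms to look at next are again S4, C6, C7 and O8. At 100% of the stretch of the path in which the bonds change the electronic energy at B3LYP-D3(BJ)/def2-SVP in the gas phase is 12.7 kcal/mol above the minimum at the reactant end of the path, with C6-S4 at 1.90 Å (bond order 0.74), C7-O8 at 2.83 Å (0.04).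

The point at 100% of that stretch is not the path's end: its energy stands 3.7 kcal/mol above the minimum at the product end of the path. The step has a reaction energy of 9.0 kcal/mol in electronic energy between the minima at the two ends of the path at B3LYP-D3(BJ)/def2-SVP in the gas phase. A basis as small as def2-SVP describes oxidised sulfur poorly. With the geometries unchanged, a better level, ωB97M-V/def2-TZVP, gives this step a reaction energy of +0.1 kcal/mol.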